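The diene `[CH2:3]=[CH:2]/[CH:6]=[CH:8]/C` carries a methyl group on C8, at one end of its four-carbon chain, and its other end, C3, is an unsubstituted methylene. In the second member the diene is `C=C/C=C/C(F)(F)F`, with a trifluoromethyl group on that same carbon. The partner in both reactions is `CO/[CH:5]=[CH:4]/[N+](=O)[O-]`, with a methoxy group on C5 and a nitro group on C4.

Two bonds form, C3-C5 and C8-C4, and the reacting atoms make a ring of six atoms in an endo transition state. C2-C6 rises to a double bond, while C3-C2, C6-C8 and C5-C4 each drop to a single bond. The one group that varies thus sits directly on an atom that gains a bond, and that bond leads to the carbon bearing the nitro group.

What should this change do to the barrier? The forecaster reasoned that the nitro group would make the partner strongly electron-poor. The barrier should then depend mainly on how electron-rich the diene is. The methyl group was thought to raise the occupied frontier orbital of the diene and to strengthen its interaction with the empty orbital of the partner. The forecaster argued that the trifluoromethyl group would lower that orbital and make the diene less nucleophilic. Its fluorines should also repel the nitro oxygens at the forming C8-C4 bond. The forecaster expected the methyl member to have the lower barrier, and it guessed a figure for the gap.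

A word on the energies: unless something else is named, an energy here is an electronic energy at ωB97M-V/def2-TZVP on geometries from B3LYP-D3(BJ)/def2-SVP in the gas phase, and a barrier is counted from the separated molecules. Now the order of the two barriers. The blind forecast that the methyl member would have the lower barrier holds: the barrier in electronic energy above the separated molecules at ωB97M-V/def2-TZVP//B3LYP-D3(BJ)/def2-SVP in the gas phase for the methyl member, 21.6 kcal/mol, is lower than that for the trifluoromethyl member, 24.2 kcal/mol. The blind forecast of 4.0 kcal/mol for the gap by which the methyl member would lie below the other, both barriers taken in electronic energy above the separated molecules at ωB97M-V/def2-TZVP//B3LYP-D3(BJ)/def2-SVP in the gas phase, came out 1.4 kcal/mol too large, which counts as a hit. In the calculation, the barrier in electronic energy above the separated molecules at ωB97M-V/def2-TZVP//B3LYP-D3(BJ)/def2-SVP in the gas phase of the trifluoromethyl member lies 2.6 kcal/mol above that of the methyl member.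

What do the new bonds look like at the saddle point? C8-C4 is the new bond on the carbon bearing the varied group. C8-C4 at the transition state of the methyl member, 2.54 Å, is longer than that bond at the transition state of the trifluoromethyl member, 2.26 Å. The other new bond, C3-C5, closes at the methylene end of the diene. C3-C5 at the transition state of the methyl member, 1.96 Å, is shorter than that bond at the transition state of the trifluoromethyl member, 2.11 Å.

By bond order is meant the Wiberg bond order in the IAO basis, by charge the IAO charge, at B3LYP-D3(BJ)/def2-SVP. How far has each bond come within its own member? At the transition state of the methyl member, C8-C4 is less advanced than C3-C5. C8-C4 at the transition state of the trifluoromethyl member, 2.26 Å, is longer than C3-C5, 2.11 Å. For the position on the path, the transition state is early in both members.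

What charge sits on the reacting carbons? Take C8 and C4 as a pair. The charge on C8 at the transition state of the trifluoromethyl member, -0.16 e, is more negative than that at the transition state of the methyl member, -0.06 e, and the charge on C4 at the transition state of the methyl member, -0.18 e, is more negative than that at the transition state of the trifluoromethyl member, -0.15 e. For the other pair, the two members are about the same in the charge on C3 and the charge on C5, all at the transition state.

Where does the step end? By the calculation's account, the reaction energy in electronic energy between the separate, relaxed molecules of the two sides at ωB97M-V/def2-TZVP//B3LYP-D3(BJ)/def2-SVP in the gas phase for the methyl member, -43.2 kcal/mol, is lower than that for the trifluoromethyl member, -41.5 kcal/mol.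

Does a bond length at the transition state go with the barrier?

In this pair the lower barrier in electronic energy above the separated molecules at ωB97M-V/def2-TZVP//B3LYP-D3(BJ)/def2-SVP in the gas phase goes with the shorter C3-C5 distance at the transition state.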